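`C[S:7]c1ccoc1.Fc1cc(F)cc([C:2](=[O:6])[O:8][OH:3])c1`

What is the barrier of this step in two kinds of calculation, where does it stand among the steps of its class, and what allowance does that give for a next step of the class?

Sulfur S7 carries a methyl group and a furan ring, and the peroxy oxygen O3 carries H3 and is joined to O8 on the carbonyl carbon C2, which also bears O6 and a difluorophenyl ring: `C[S:7]c1ccoc1.Fc1cc(F)cc([C:2](=[O:6])[O:8][OH:3])c1>>C[S@@:7](c1ccoc1)=[O:3].Fc1cc(F)cc([C:2]([OH:6])=[O:8])c1`. The step drawn here, read from left to right, is an oxidation of a sulfide or thiophene at sulfur by a peracid.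

The sulfide `C[S:7]c1ccoc1` holds the reacting sulfur. S7 is a divalent sulfur with two carbon neighbours: the methyl carbon and a carbon of the five-membered furan ring. One ring carbon lies between that attachment point and the ring oxygen. The peracid `[O:6]=[C:2]([O:8][OH:3])c1cc(F)cc(F)c1` holds its reacting atoms in a chain: O6 is doubly bonded to C2, C2 is singly bonded to O8, O8 is bonded to O3, and O3 is bonded to H3. C2 stands on a six-membered benzene ring, and two fluorine atoms stand on that ring, each at a meta position to C2. The methyl group, the furan ring, the benzene ring and its fluorine atoms stay unchanged as drawn.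

On the sulfur side, S7-O3 forms. On the peracid side, O3-O8 breaks, O3-H3 breaks and H3-O6 forms. O8-C2 rises to a double bond, and C2-O6 drops to a single bond.

In the sulfoxide `C[S@:7](=[O:3])c1ccoc1`, S7 now bears O3 in addition to its methyl group and furan ring, and it is a stereocentre, drawn as one of its two mirror forms. In the carboxylic acid `[O:8]=[C:2]([OH:6])c1cc(F)cc(F)c1`, C2 now bears O8 as its doubly bonded oxygen and O6 with the former H3 as its hydroxyl group.

Barriers from the separated molecules, in electronic energy, in the gas phase, on geometries optimised at B3LYP-D3(BJ)/def2-SVP. At B3LYP-D3(BJ)/def2-SVP this step's barrier is 2.5 kcal/mol, at B3LYP-D3(BJ)/def2-TZVP 3.3 kcal/mol: a move by +0.8 kcal/mol. Over 56 steps of the class, computed alike, that change has a median of +0.6 kcal/mol; its middle eight tenths run from -0.8 kcal/mol to +2.1 kcal/mol: this step lies inside that span. A next step of this class computed alike: its barrier at B3LYP-D3(BJ)/def2-SVP plus the class's median, give or take 1.5 kcal/mol, is what to expect at B3LYP-D3(BJ)/def2-TZVP: it held in eight of ten or more of these steps. For this step too the sum came within the allowance: 3.1 kcal/mol, 0.2 kcal/mol from its barrier at B3LYP-D3(BJ)/def2-TZVP.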